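What sits at the reacting atoms can be read directly from the reaction as drawn, `N#C[C:1]#[N+:2][O-:5].CO/[CH:6]=[CH:8]/C#N>>CO[C@H:6]1[O:5][N:2]=[C:1](C#N)[C@@H:8]1C#N`. The step drawn here, read from left to right, is a 1,3-dipolar cycloaddition of a nitrile oxide to an alkene. The nitrile oxide, `N#C[C:1]#[N+:2][O-:5]`, is a chain of three reacting atoms, C1, N2 and O5. C1, at one end, carries a cyano group and no hydrogen. N2, in the middle, holds a formal positive charge, and O5, at the other end, holds a formal negative charge. The alkene, `CO/[CH:6]=[CH:8]/C#N`, has one substituent on each of its two carbons: a methoxy group, joined through its oxygen, on C6, and a cyano group on C8. Each of these two carbons also bears a hydrogen. A cyano group therefore stands on a reacting carbon in both reactants, and the methoxy group stands on C6 alone.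

Two bonds form in this step. C1-C8 is a new bond that joins the two carbons bearing cyano groups. O5-C6 is a new bond that joins the oxygen end of the nitrile oxide to the carbon bearing the methoxy group. Among the bonds already present, C1-N2 drops to a double bond from the triple bond of the drawing, and C8-C6 drops to a single bond. N2-O5 is drawn as a single line on both sides of the reaction, and the product, `CO[C@H:6]1[O:5][N:2]=[C:1](C#N)[C@@H:8]1C#N`, is drawn with no formal charges. No bond breaks in the step.

Read round the product, the ring runs from C6 through O5, N2, C1 and C8 and back to C6. C6 now bears the methoxy group, a hydrogen, O5 and C8, and so carries two oxygen atoms. C8 bears its cyano group, a hydrogen, C1 and C6. C1 keeps its cyano group and stands double-bonded to N2. The two cyano groups end on neighbouring ring atoms, C1 and C8, and both C6 and C8 are drawn as stereocentres. The path between these two drawn ends passes through a saddle point at which C1, N2, O5, C6 and C8 form a ring of five atoms.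

Counted from the complex of the two partners, the energies are electronic, at B3LYP-D3(BJ)/def2-SVP in the gas phase; how far a bond has come is measured by the share made of its change in Wiberg bond order from end to end of the path. This step's barrier is 15.8 kcal/mol and its reaction energy -29.1 kcal/mol. At the saddle point C1-C8 measures 2.21 Å (bond order 0.28) and O5-C6 measures 2.39 Å (bond order 0.18). On the mean the two forming bonds have come 25% of their way at the saddle point; the 1,461 steps of its class computed alike show a median of 26%, eight of ten between 21% and 31%: this step lies inside that span. Up to a reaction energy of -34.6 kcal/mol, their median, these steps make up the more downhill half, with saddle points at a median of 24%; the other half at 29%: in this class the bonds have come less far at the saddle points of the more downhill steps; this step is of the less downhill half. The 87 classes computed alike, cut in three by their median reaction energies: in the most downhill third (-107.9 kcal/mol to -31.5 kcal/mol) the classes' saddle points lie at a median of 27%, in the middle third at 39%, in the third at the uphill end (-9.5 kcal/mol to +39.7 kcal/mol) at 51%; this step's class, at -34.6 kcal/mol, is of the first third; for related steps textbooks know this direction, the more downhill the earlier the saddle point, as the Hammond postulate. In this step's class the bonds have come within 5 points of the class's median in eight of ten or more of the steps: so much to allow for on a next step of the class; less far the more downhill that next step is. On the same geometries the more reliable ωB97M-V/def2-TZVP puts this step's reaction energy about 12 kcal/mol lower than B3LYP-D3(BJ)/def2-SVP does, which would make it about -41 kcal/mol. At ωB97M-V/def2-TZVP the median reaction energy for this step's class would be about -45 kcal/mol in place of -34.6 kcal/mol.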